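The bonds to be made and broken carry their atom labels in the reaction as drawn: `c1ccc([C@@H:1]([CH:8]=[CH2:7])[O:5][C:9]#[N:6])nc1>>c1ccc(/[CH:1]=[CH:8]\[CH2:7][N:6]=[C:9]=[O:5])nc1`. As drawn, from left to right, this step is a [3,3]-sigmatropic rearrangement of an allylic cyanate or thiocyanate to an isocyanate or isothiocyanate. N6-C7 is the bond to be made, and O5-C1 is the bond to be broken. The reactant, `[CH2:7]=[CH:8][C@@H:1]([O:5][C:9]#[N:6])c1ccccn1`, has one stereocentre, C1. This carbon bears a hydrogen, O5, a vinyl group made up of C8 and C7, and a pyridine ring, joined through the ring carbon next to the ring nitrogen. O5 links C1 to C9, and C9 is tied to N6 by a triple bond, so the cyano group sits on oxygen. At the other end of the molecule, C8 bears one hydrogen and C7 is a terminal methylene carbon. The reacting atoms lie along one open chain, running C7, C8, C1, O5, C9, N6. The bond to be made joins the two ends of this chain, and the bond to be broken lies at its centre. At the saddle point these reacting atoms form a ring of six atoms. Four further bonds change their order in the drawn structures. C9-O5 rises to a double bond, and N6-C9 drops from a triple to a double bond. C1-C8 rises to a double bond, and C8-C7 drops to a single bond. The product, `[O:5]=[C:9]=[N:6][CH2:7]/[CH:8]=[CH:1]\c1ccccn1`, is an isocyanate whose nitrogen N6 now stands on the methylene carbon C7. Its new carbon-carbon double bond, between C1 and C8, is drawn cis, with the pyridine ring and C7 on the same side. C1 is no longer a stereocentre. No atom of the pyridine ring carries a reacting label. Both barriers count from the reactant at its lowest located minimum, at B3LYP-D3(BJ)/def2-SVP in the gas phase, with geometries and harmonic frequencies of that level; in this class one molecule passes through the saddle point. Vibrations keep half a quantum each even at absolute zero: the zero-point energy; its change on the way to the saddle point goes into the barrier. 11.7 kcal/mol in electronic energy, 10.9 kcal/mol with zero-point energy: a correction of -0.8 kcal/mol. 168 reactions counted for the class: a median correction of -0.9 kcal/mol, four in five between -1.4 kcal/mol and -0.6 kcal/mol. Taking 0.9 kcal/mol off the electronic barrier of each of these reactions gave the one with zero-point energy to within 0.5 kcal/mol in at least four cases in five: the margin to keep. 11.7 kcal/mol less 0.9 kcal/mol leaves 10.8 kcal/mol; computed: 10.9 kcal/mol; the gap, 0.1 kcal/mol, lies inside the margin.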